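`C[C@H:6]1[CH:7]=[C:8](c2cccc(C#N)c2)[CH2:1][C:2]1=[O:4]`

A methyl group sits on C6, and an aryl ring carrying a cyano group sits on C8. C1 is a plain methylene next to C8. The carbonyl carbon C2 stands between C1 and C6, and C7 and C8 share the ring's double bond. The ketone ring has five atoms. The step as drawn is `C[C@H:6]1[CH:7]=[C:8](c2cccc(C#N)c2)[CH2:1][C:2]1=[O:4]>>C/[CH:6]=[CH:7]\[C:8](c1cccc(C#N)c1)=[CH2:1].[C-:2]#[O+:4]`.

Two bonds break, C6-C2 and C1-C2, and C2 leaves with O4 as carbon monoxide. C6-C7 rises to a double bond, C8-C1 rises to a double bond, C2-O4 rises to a triple bond, and C7-C8 drops to a single bond. The step drawn here, read from left to right, is a cheletropic loss of carbon monoxide from a cyclic ketone to a diene.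

The forecaster reasoned that two carbon-carbon single bonds would have to stretch strongly before the new double bonds gain strength. It expected this to cost more than an ordinary pericyclic step. It also expected the methyl on C6 and the aryl group on C8 to help somewhat by stabilizing the developing diene. The forecaster reasoned that the two bonds would break out of unison. Stretching C6-C2 would spread allylic character over C6, C7 and C8, with the methyl and the aryl group at the two ends. Stretching C1-C2 would put C8 at the centre of the allyl unit, where the aryl group should help less. The forecaster concluded that C6-C2 would stretch ahead of C1-C2. It expected a transition state in the middle of the path, with the carbon monoxide not yet free. It also expected the whole motion to run in one stage.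

Now to the calculation. The level is B3LYP-D3(BJ)/def2-SVP in the gas phase and the energies are given in electronic energy, unless something else is named; a barrier is counted from the minimum at the reactant end of the path. Charges are IAO charges and bond orders are Wiberg bond orders in the IAO basis.

The two bonds to watch are C6-C2 and C1-C2. At 51% of the stretch of the path in which the bonds change the electronic energy at B3LYP-D3(BJ)/def2-SVP in the gas phase is 57.3 kcal/mol above the minimum at the reactant end of the path, with C6-C2 at 2.10 Å (bond order 0.43), C1-C2 at 2.12 Å (0.44).

Where does the transition state lie? The transition state lies at 54% of the stretch of the path in which the bonds change. The blind forecast that the transition state would be central holds: judged by how far the bond changes have come, the transition state is central.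

The climb to that saddle point comes out as a 57.5 kcal/mol barrier in electronic energy above the minimum at the reactant end of the path at B3LYP-D3(BJ)/def2-SVP in the gas phase. The same climb stands at a 59.9 kcal/mol barrier in electronic energy above the minimum at the reactant end of the path at ωB97M-V/def2-TZVP//B3LYP-D3(BJ)/def2-SVP in the gas phase. The blind forecast of 48.0 kcal/mol for the barrier in electronic energy above the minimum at the reactant end of the path at B3LYP-D3(BJ)/def2-SVP in the gas phase was 9.5 kcal/mol too low.

Do C6-C2 and C1-C2 move one after the other? The blind forecast that C6-C2 would change before C1-C2 along the path does not hold: along the path C1-C2 and C6-C2 change together. On the shape of the route, the forecast that the path would run in one stage holds: the path has a single stage.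

Then read C6-C2 and C1-C2 once more on the far side of the saddle point. At 99% of the stretch of the path in which the bonds change the electronic energy at B3LYP-D3(BJ)/def2-SVP in the gas phase is 41.0 kcal/mol above the minimum at the reactant end of the path, with C6-C2 at 2.62 Å (bond order 0.05), C1-C2 at 2.65 Å (0.06). The point at 99% of that stretch is not the path's end: its energy stands 11.4 kcal/mol above the minimum at the product end of the path. The calculation gives a reaction energy in electronic energy between the minima at the two ends of the path at B3LYP-D3(BJ)/def2-SVP in the gas phase that comes to 29.6 kcal/mol. This step's reaction energy is better taken from ωB97M-V/def2-TZVP, which on the same geometries gives +24.9 kcal/mol.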